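`CC(C)O[C:7](=[O:6])[CH:3]=[C:9]=[O:1].C[C:8](CC(F)(F)F)=[O:10]`

Which bonds have to be made and which broken? Find O6-C8 and C9-O10 in the labelled reaction: `CC(C)O[C:7](=[O:6])[CH:3]=[C:9]=[O:1].C[C:8](CC(F)(F)F)=[O:10]>>CC(C)O[C:7]1=[CH:3][C:9](=[O:1])[O:10][C@@:8](C)(CC(F)(F)F)[O:6]1`. The step drawn here, read from left to right, is a [4+2] cycloaddition of an alpha-oxoketene with a carbonyl compound to a 1,3-dioxin-4-one.

Start with the left-hand molecule, `CC(C)O[C:7](=[O:6])[CH:3]=[C:9]=[O:1]`. What is it? A chain of three carbons, C7, C3 and C9. C7 is the carbon of an isopropyl ester group: it carries O6 as its carbonyl oxygen and, as its second oxygen, the one that bears the isopropyl group. C3 bears one hydrogen and links C7 to C9. C9 is the ketene carbon, drawn double to C3 on one side and double to O1 on the other. Now the partner, `C[C:8](CC(F)(F)F)=[O:10]`. It is a ketone: C8 carries O10 as its carbonyl oxygen, a methyl group, and a methylene group that ends in a trifluoromethyl group.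

Which atoms meet? O6 of the ester carbonyl joins C8 of the ketone, and O10 of the ketone joins the ketene carbon C9. Two bonds form, O6-C8 and C9-O10, and none breaks outright. And the bonds already there? O6-C7 drops to a single bond, C8-O10 drops to a single bond, C3-C9 drops to a single bond, and C7-C3 rises to a double bond. O1 is drawn as a carbonyl oxygen on C9 on both sides of the arrow.

What is new in `CC(C)O[C:7]1=[CH:3][C:9](=[O:1])[O:10][C@@:8](C)(CC(F)(F)F)[O:6]1`? A six-membered ring of C7, C3, C9, O10, C8 and O6, with C8 now a stereocentre bearing two ring oxygens, the methyl group and the methylene group.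

Both barriers are electronic energies in the gas phase, counted from the complex of the two partners, on geometries from B3LYP-D3(BJ)/def2-SVP. From the separated molecules this step's barrier at B3LYP/def2-SVP reads 7.2 kcal/mol; they first bind to a complex 3.7 kcal/mol below them, and from that complex the barriers here are counted. The depth of the complex is no sharp number here: in a double-zeta basis close partners borrow each other's basis functions, and that lowers both the complex and the transition state by a few kcal/mol against the separated molecules. This step's barrier is 10.9 kcal/mol at B3LYP/def2-SVP and 9.2 kcal/mol at B3LYP-D3(BJ)/def2-SVP: it moves by -1.7 kcal/mol. That move has a median of -0.7 kcal/mol in its class (248 steps computed alike) and runs from -1.7 kcal/mol to +1.4 kcal/mol in eight of ten: this step lies at the lower edge of that span. Add the class's median to a barrier at B3LYP/def2-SVP: in eight of ten or more of these steps the sum lay within 2.1 kcal/mol of the barrier at B3LYP-D3(BJ)/def2-SVP; on a next step of the class allow for as much. On this step itself 10.9 kcal/mol with the median added gives 10.2 kcal/mol, 1.0 kcal/mol from the 9.2 kcal/mol at B3LYP-D3(BJ)/def2-SVP: within that allowance; without the median added the miss is 1.7 kcal/mol; this step is itself among the 248 steps counted.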